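Notes to self on this pair. Start with the drawing. `CCC(=O)c1ccc([C:8]#[N+:4][S-:6])cc1` is a benzene ring with two groups para to each other: a propanoyl ketone on one side and, on the other, a linear chain of three atoms, C8, N4 and S6. The ring is bonded directly to C8. N4 carries the formal plus charge and S6 the formal minus, and S6 has no substituent at all. The partner is `Cl[C:1]#[CH:5]`, two carbons joined by a triple bond: C1 bears the chlorine and C5 bears the hydrogen. The ketone carbon is bonded to none of the reacting atoms.

The chain has two ends, C8 and S6, and the triple bond has two ends, C1 and C5. That leaves two ways to pair them. On the substituted carbon at sulfur path, C8-C5 forms and S6-C1 forms, giving `CCC(=O)c1ccc(-c2cc(Cl)sn2)cc1`. There the chlorine sits on the ring carbon bonded to sulfur. The whole step, with labels, is `CCC(=O)c1ccc([C:8]#[N+:4][S-:6])cc1.Cl[C:1]#[CH:5]>>CCC(=O)c1ccc(-[c:8]2[n:4][s:6][c:1](Cl)[cH:5]2)cc1`. On the substituted carbon at carbon path, C8-C1 forms and S6-C5 forms, giving `CCC(=O)c1ccc(-c2nscc2Cl)cc1`. There the chlorine sits on the ring carbon bonded to the aryl-bearing carbon. That step is `CCC(=O)c1ccc([C:8]#[N+:4][S-:6])cc1.Cl[C:1]#[CH:5]>>CCC(=O)c1ccc(-[c:8]2[n:4][s:6][cH:5][c:1]2Cl)cc1`. Both products hold a five-membered ring with nitrogen and sulfur in it. Two bonds form on each path, and the fork is purely a matter of which alkyne carbon goes to which end.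

Now the reasoning from the structures alone. The forecaster reasoned that S6 would be the soft, nucleophilic end of the chain. The forecaster thought that chlorine would act as a weak pi donor. It reasoned that this would put the larger lobe of the empty orbital on C1 and the richer occupied density on C5. The forecaster argued that S6 should bond to C1. The forecaster judged that C8 should bond to C5, the end without the chlorine. The other pairing was expected to bring the chlorine next to the aryl group on C8 and to leave sulfur with the smaller accepting lobe. The forecaster expected that the substituted carbon at sulfur path would have the lower barrier.

Energies are given in electronic energy at ωB97M-V/def2-TZVP//B3LYP-D3(BJ)/def2-SVP in the gas phase, unless something else is named, and a barrier is counted from the separated molecules. Now the two barriers. The blind forecast that the substituted carbon at sulfur path would have the lower barrier does not hold: the barrier in electronic energy above the separated molecules at ωB97M-V/def2-TZVP//B3LYP-D3(BJ)/def2-SVP in the gas phase on the substituted carbon at carbon path, 12.2 kcal/mol, and that on the substituted carbon at sulfur path, 12.3 kcal/mol, are about the same.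

Next, the geometry at each transition state, one path at a time. A note on bond language: the bond orders are of Wiberg's kind, in the IAO basis, at B3LYP-D3(BJ)/def2-SVP. On the substituted carbon at sulfur path the optimised structure has 2.31 Å for C8-C5 and 2.78 Å for S6-C1 at the transition state of the substituted carbon at sulfur path. In bond order, C8-C5 stands at 18% of its change in bond order, and S6-C1 stands at 17% of its change in bond order. At the transition state of the substituted carbon at sulfur path, C8-C5 and S6-C1 are about equally far along.

Over to the substituted carbon at carbon path, where the optimised structure has 2.38 Å for C8-C1 and 2.67 Å for S6-C5 at the transition state of the substituted carbon at carbon path. Read the same way, C8-C1 stands at 17% of its change in bond order, and S6-C5 stands at 21% of its change in bond order. At the transition state of the substituted carbon at carbon path, S6-C5 and C8-C1 are about equally far along.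

Placing the two saddle points along their paths, the transition state is early in both paths.

Now both paths on one scale. In the calculation, the barrier in electronic energy above the separated molecules at ωB97M-V/def2-TZVP//B3LYP-D3(BJ)/def2-SVP in the gas phase of the substituted carbon at sulfur path and that of the substituted carbon at carbon path lie 0.1 kcal/mol apart, which counts as about the same. The substituted carbon at carbon path and the substituted carbon at sulfur path lie too close to name a winner.

Then the two products. The reaction energy in electronic energy between the separate, relaxed molecules of the two sides at ωB97M-V/def2-TZVP//B3LYP-D3(BJ)/def2-SVP in the gas phase on the substituted carbon at carbon path, -91.2 kcal/mol, and that on the substituted carbon at sulfur path, -91.5 kcal/mol, are about the same.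

Last, a second look at the two barriers. The barrier in electronic energy above the separated molecules at B3LYP-D3(BJ)/def2-SVP in the gas phase on the substituted carbon at carbon path, 8.6 kcal/mol, and that on the substituted carbon at sulfur path, 8.6 kcal/mol, are about the same.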